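How far along its path does the saddle point of this step lie, and where does that put the step among others of its class?

Let us take it slowly and begin with the drawing: `C[C:9](=[O:8])[C@H:1](C(F)F)[SiH:4](C)C>>C/[C:9]([O:8][SiH:4](C)C)=[CH:1]/C(F)F`. On the left, C1 carries four groups: a hydrogen, a difluoromethyl group, the dimethylsilyl group through Si4, and the acetyl group through C9. C1 is drawn as a stereocentre. Next to it, C9 is a carbonyl carbon: it bears a methyl group and is doubly bonded to O8, so the molecule is a ketone with silicon on the carbon beside the carbonyl group. Si4 bears two methyl groups and one hydrogen. The two fluorines sit on the carbon joined to C1, and that carbon also carries a hydrogen.

As drawn, from left to right, this step is a 1,3-shift of a silyl group from carbon to oxygen.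

Now follow the silicon through the step. Si4 starts on C1 and ends on O8, so it travels from one end of the three-atom chain C1, C9, O8 to the other. Si4-O8 forms, a new bond between the silicon and the carbonyl oxygen. Si4-C1 breaks. The heavy-atom chain itself stays connected: C1 remains joined to C9, and C9 remains joined to O8. What changes between those atoms, as drawn, is the kind of bond. C1-C9 rises to a double bond, and C9-O8 drops to a single bond. The carbonyl group of the ketone is gone on the right, and the product is a silyl enol ether.

Read the right-hand structure atom by atom. C9 carries its methyl group, O8 and the double bond to C1. O8 links C9 and Si4. C1 carries its hydrogen, the difluoromethyl group and the double bond to C9, so the stereocentre of the left-hand structure is gone. The silyl group moves as a unit: its two methyl groups and its hydrogen stay on Si4. The difluoromethyl group stays on C1 throughout. The step has one molecule on each side, so the atoms on the left are the atoms on the right, and the two structures are isomers.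

How far a bond has come means the share that it has made of its change in Wiberg bond order between the path's two ends; energies are electronic, at B3LYP-D3(BJ)/def2-SVP, in the gas phase, counted from the minimum at the reactant end of the path.

37.8 kcal/mol up to the saddle point, -6.9 kcal/mol from end to end of the path.

The saddle point in numbers: Si4-O8 1.97 Å (bond order 0.42) and Si4-C1 2.37 Å (bond order 0.36).

There the two forming and breaking bonds have come 56% of their way on the mean; in its class, 171 steps computed alike, the median is 54% and eight of ten lie between 52% and 55%: this step lies at the upper edge of that span, within a point of its end.

These steps split at their median reaction energy, -7.8 kcal/mol: the more downhill half has its saddle points at a median of 53%, the other half at 55%: in this class the bonds have come less far at the saddle points of the more downhill steps; this step is of the less downhill half.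

Three classes, computed alike and ordered by their median reaction energies, each with that median and, behind it, the median of how far the bonds have come at its saddle points: 258 steps of the kind a 1,3-dipolar cycloaddition of a nitrone to an alkyne: -43.2 kcal/mol, 31%; 198 steps of the kind a transfer of two hydrogens from formic acid to a carbonyl group, drawn as one step: -17.6 kcal/mol, 42%; this step's own class, 171 steps: -7.8 kcal/mol, 54%.

On a next step of this step's class allow for 2 points to either side of the class's median: eight of ten or more of its steps lie within that; less far the more downhill that next step is.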